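The bonds to be broken in `CC(=O)OC[C:5]1=[C:9](C(F)(F)F)[CH2:6][S:7](=O)(=O)[CH2:1]1>>CC(=O)OC[C:5]([C:9](C(F)(F)F)=[CH2:6])=[CH2:1].O=[S:7]=O` are C6-S7 and C1-S7, and the drawing marks no bond that forms between atoms unbonded in the reactant. As drawn, from left to right, this step is a cheletropic loss of sulfur dioxide from a 3-sulfolene to a diene.

The reactant, `CC(=O)OC[C:5]1=[C:9](C(F)(F)F)[CH2:6][S:7](=O)(=O)[CH2:1]1`, is a ring of five atoms: S7, C1, C5, C9 and C6, in that order around it. S7 is the one heteroatom of the ring and bears two oxo oxygens, a sulfonyl centre held between the two methylene carbons C1 and C6. Each of these carbons carries two hydrogens and is bonded to one further ring carbon: C1 to C5, and C6 to C9. The ring's one carbon-carbon double bond joins C5 and C9. C5 bears an acetoxymethyl group, whose methylene links the ring to the oxygen of an acetate ester, and C9 bears a trifluoromethyl group.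

On the product side, S7 and its two oxygens are the separate molecule `O=S=O`. In the open-chain diene `[CH2:1]=[C:5](COC(C)=O)[C:9](=[CH2:6])C(F)(F)F`, C6-C9 rises to a double bond, C5-C1 rises to a double bond, and C9-C5 drops to a single bond. C1 and C6 are now terminal methylene ends.

The two barriers are taken from the reactant at its lowest located minimum; one level serves throughout, B3LYP-D3(BJ)/def2-SVP in the gas phase, for geometries and harmonic frequencies too; in this class one molecule passes through the saddle point. The energy that vibrations keep at absolute zero, the zero-point energy, differs between starting point and saddle point: that difference is added to the electronic barrier. With zero-point energy the barrier of this step reads 20.6 kcal/mol, in electronic energy 22.6 kcal/mol: they differ by the correction, -2.0 kcal/mol. Four in five of 488 counted steps of the class show a correction from -2.2 kcal/mol to -1.7 kcal/mol, median -2.0 kcal/mol; this step's correction lies inside that range. On a further step of the class take 2.0 kcal/mol off the electronic barrier and keep a margin of 0.3 kcal/mol: that held in at least four of five counted steps. On this step the rule predicts 20.6 kcal/mol, the calculation finds 20.6 kcal/mol, 0.0 kcal/mol away, inside the margin. On the same geometries the more reliable ωB97M-V/def2-TZVP gives this step an electronic barrier of 36.5 kcal/mol.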